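Which bonds have to be made and broken, named by their atom labels, in the step `c1ccc([C:2]2=[N:1][C@H:9](C3CC3)[CH2:3]2)cc1>>c1ccc([C:2](/[N:1]=[CH:9]\C2CC2)=[CH2:3])cc1`, and what barrier stands over that step?

As drawn, from left to right, this step is a four-electron ring opening of a 1-azetine.

The one bond that breaks is C3-C9. No bond forms between atoms that were apart in the reactant: the remaining three changes are changes of order between atoms already joined. C3-C2 rises to a double bond, N1-C9 rises to a double bond, and C2-N1 drops to a single bond.

The reactant `c1ccc([C:2]2=[N:1][C@H:9](C3CC3)[CH2:3]2)cc1` holds these four atoms in one four-membered ring, which runs from C2 to N1, on to C9, on to C3 and back to C2. C2-N1 is the one double bond of that ring, and the other three ring bonds are single. Beyond the ring, C2 bears a phenyl group. C9 bears one hydrogen and a cyclopropyl group, and it is the one stereocentre of the molecule, drawn with a defined configuration. C3 is a methylene carbon with its two hydrogens and no other group. N1 bears neither hydrogen nor group: its two bonds are the ring bonds to C2 and C9. The phenyl group and the cyclopropyl group stand unchanged on both sides of the arrow, the three-membered ring of the cyclopropyl group stays closed, and every hydrogen stays on its carbon.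

The product `[CH2:3]=[C:2](/[N:1]=[CH:9]\C1CC1)c1ccccc1` is an open chain, and what is new in it is the pair of double bonds C3-C2 and N1-C9, linked by the single bond between C2 and N1. C9 is no stereocentre in the product, and C3 stands as a terminal methylene.

Counted from the reactant at its lowest located minimum; in this class one molecule passes through the saddle point; all at B3LYP-D3(BJ)/def2-SVP in the gas phase, the geometries and harmonic frequencies too.

Zero-point energy is what a molecule's vibrations keep at absolute zero; a barrier takes in its change from starting point to saddle point.

36.6 kcal/mol in electronic energy, 34.7 kcal/mol with zero-point energy: a correction of -1.9 kcal/mol.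

Four in five of 329 counted reactions of the class show a correction from -2.1 kcal/mol to -1.5 kcal/mol, median -1.8 kcal/mol.

Among these reactions a correction of -1.8 kcal/mol brought the electronic barrier to the one with zero-point energy, within a margin of 0.3 kcal/mol, in at least four cases in five.

Here: 36.6 kcal/mol less 1.8 kcal/mol leaves 34.8 kcal/mol, against 34.7 kcal/mol computed: 0.1 kcal/mol apart, inside the margin.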